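A: The forecaster could see the two drawn structures, the list of bonds that change, and the level and medium of the calculation. It saw no geometry of the saddle point and no energy. The reactant is `C[O:6][C:8](C)(O)[CH:3]1C[CH2:9]1`, the product `C[O:6][CH:3]1C[CH2:9][C:8]1(C)O`.

B: Read them for me.

A: In the reactant C8 carries a methyl group, a hydroxyl group and the methoxy oxygen O6, and it is bonded to C3, one corner of a three-membered ring that also holds C9. In the product C8 is a member of a four-membered ring, and O6 stands on C3. Four bonds differ between the two drawings. C8-C9 forms and C3-O6 forms. C3-C9 breaks and C8-O6 breaks. The reacting atoms make a ring of four at the saddle point.

B: What did the forecaster make of that?

A: The forecaster reasoned that four bonds changing in one step should bring charge separation at the saddle point. It thought that the carbon-oxygen bond at C8 would loosen with both electrons going to oxygen, and that the hydroxyl group on C8 should help to carry the positive charge left there. The forecaster pictured the ring bond giving electron density toward C8 and stretching. The forecaster judged the methoxy group a poor leaving group, and it expected a neutral molecule with no solvent around it to pay for separating charges in its barrier.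

B: And the shape of the saddle point?

A: The forecaster argued that both breaking bonds would have to be stretched before the new bonds could compensate. From that it expected a central transition state, with definite stretched lengths for the two breaking bonds.

B: Then the geometry. What are the four distances?

A: The calculation gives 2.42 Å for C8-C9 and 1.97 Å for C3-O6 and 1.95 Å for C3-C9 and 2.34 Å for C8-O6 at the transition state.

B: Lengths of different kinds of bond are awkward to set side by side. Is there a common measure?

A: Bond orders. As to what they mean: bond orders are Wiberg bond orders in the IAO basis and charges are IAO charges, at B3LYP-D3(BJ)/def2-SVP on the data set's geometries. On the two breaking bonds: C8-O6 has made 87% of its change in bond order at the transition state, and C3-C9 has made 64% of its change in bond order. On the two forming bonds: C8-C9 has made 28% of its change in bond order, and C3-O6 has made 31% of its change in bond order.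

B: And across all four?

A: By the calculation, the four forming and breaking bonds have made 52% of their change in bond order on average. It also gives a synchronicity of 0.71 at the transition state.

B: Where does the charge stand on the bond that the forecaster pictured as separating?

A: The calculation puts a charge of 0.34 e on C8 at the transition state and a charge of -0.61 e on O6.

B: Now the energies. Under which convention?

A: Here energies are given in electronic energy at B3LYP-D3/TZVP in the gas phase, unless something else is named, and a barrier is counted from the reactant as the data set optimised it on its own. The energies are the RGD1 data set's own, at B3LYP-D3/TZVP; the set assigned the saddle point to this reaction with a trained classifier and reports no path followed from it at a DFT level; bond orders and charges are ours, at B3LYP-D3(BJ)/def2-SVP on the data set's geometries.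

B: How high is the saddle point?

A: The calculation gives a barrier of 80.4 kcal/mol in electronic energy at B3LYP-D3/TZVP in the gas phase (above the reactant as the data set optimised it on its own).

B: And the two sides against each other?

A: The calculation gives a 5.0 kcal/mol reaction energy in electronic energy at B3LYP-D3/TZVP in the gas phase (between the molecules of the two sides, each as the data set optimised it on its own). For the back reaction it gives a reverse barrier in electronic energy at B3LYP-D3/TZVP in the gas phase (above the product as the data set optimised it on its own) that comes to 75.4 kcal/mol.

B: Then item by item. The height?

A: On the barrier: the blind forecast of 45.0 kcal/mol for the barrier in electronic energy at B3LYP-D3/TZVP in the gas phase (above the reactant as the data set optimised it on its own) lies 35.4 kcal/mol under the calculated value.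

B: The ring bond?

A: On C3-C9: the blind forecast of 1.95 Å for C3-C9 at the transition state is exactly the calculated value and counts as a hit.

B: The carbon-oxygen bond?

A: On C8-O6: the forecast of 2.10 Å for C8-O6 is 0.24 Å shorter than the calculated value.

B: And the position of the saddle point?

A: On that, the blind forecast that the transition state would be central holds: the transition state is central.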